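`[H]/N=[N:5]\[N:3](C)/[C:2](=N/[H])[CH:4](C)C`

Four atoms form the ring in which the bonds change at the transition state: C2, N3, N5 and C4. They belong to a single molecule, and the reaction as drawn takes it to two: `[H]/N=[N:5]\[N:3](C)/[C:2](=N/[H])[CH:4](C)C>>[H]/N=[N:5]/[CH:4](C)C.C[N:3]=[C:2]=N`

On the reactant side, C2 carries three neighbours: N3, the carbon C4 of the isopropyl group, and an imine nitrogen with its hydrogen. N3 carries a methyl group and is joined to N5, and N5 is double-bonded to a nitrogen with its own hydrogen. On the product side the isopropyl group stands on N5. N3 and C2 are found in the second molecule, where the chain runs from the methyl group through N3 and C2 to a terminal nitrogen with its hydrogen.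

C4-N5 is the new bond. C4-C2 breaks, N3-N5 breaks, and N3-C2 rises to a double bond. So the isopropyl group passes from C2 to N5 across the ring. The methyl group and the two terminal nitrogens stand outside the ring.

Two conventions hold for all that comes: barriers are counted from the minimum at the reactant end of the path; unless something else is named they are given in electronic energy, in the gas phase, at B3LYP-D3(BJ)/def2-SVP, and by bond order is meant the Wiberg bond order in the IAO basis. The path has a single stage. The atoms to watch along it are C4, which sits on C2, and N5, which sits on N3. At 1% of the stretch of the path in which the bonds change the electronic energy at B3LYP-D3(BJ)/def2-SVP in the gas phase is 9.9 kcal/mol above the minimum at the reactant end of the path, with C4-N5 at 2.75 Å (bond order 0.00), C4-C2 at 1.55 Å (0.97), N3-N5 at 1.43 Å (0.98).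

Where does the transition state lie? The transition state comes at 58% of the stretch of the path in which the bonds change.

How far have C4-N5, C4-C2 and N3-N5 changed at that point? The three forming and breaking bonds have made 53% of their change in bond order at the transition state, on average: by that measure (under 40% early, over 60% late) it is central; where it lies on the way, in per cent of the stretch, is another measure.

How does C4-N5 stand there beside each of the two bonds that break? At the transition state, C4-N5 is less advanced than C4-C2, and at the transition state, N3-N5 is further along than C4-N5.

How high is that point? The calculation gives the step a barrier in electronic energy above the minimum at the reactant end of the path at B3LYP-D3(BJ)/def2-SVP in the gas phase that comes to 80.1 kcal/mol. Beside it stands a barrier in electronic energy above the minimum at the reactant end of the path at ωB97M-V/def2-TZVP//B3LYP-D3(BJ)/def2-SVP in the gas phase that comes to 90.6 kcal/mol.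

What has become of C4-N5 further along the path? At 74% of the stretch of the path in which the bonds change the electronic energy at B3LYP-D3(BJ)/def2-SVP in the gas phase is 63.8 kcal/mol above the minimum at the reactant end of the path, with C4-N5 at 2.18 Å (bond order 0.61), C4-C2 at 2.57 Å (0.06), N3-N5 at 2.09 Å (0.15). At 74% of that stretch the path is not yet at its end: the energy there lies 65.5 kcal/mol above the minimum at the product end of the path. The step carries a -1.7 kcal/mol reaction energy in electronic energy between the minima at the two ends of the path at B3LYP-D3(BJ)/def2-SVP in the gas phase.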